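Bonds to track in `O=[C:5]1[CH2:7]/[C:4](=C\c2ccncc2)[O:8]1>>O=[C:5]=[CH2:7].C(c1ccncc1)=[C:4]=[O:8]`: C7-C4 and C5-O8 have to break, and C7-C5 and O8-C4 each rise to a double bond. The step drawn here, read from left to right, is a [2+2] cycloreversion of a 4-alkylidene beta-lactone to two ketenes.

Start with the reactant, `O=[C:5]1[CH2:7]/[C:4](=C\c2ccncc2)[O:8]1`. It holds a four-membered ring of C5, C7, C4 and O8, read in that order around the ring. C5 is the lactone carbonyl carbon: it carries its exocyclic oxygen through a double bond and is joined to the ring oxygen O8 and to C7. C7 is the ring's methylene, with two hydrogens on it. C4 stands between C7 and O8 and carries the alkylidene, an exocyclic carbon-carbon double bond. The far carbon of that double bond bears one hydrogen and a pyridine ring, attached through the ring carbon opposite the nitrogen.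

Note to self: walk the ring and the four bonds fall into two pairs. C7-C4 and C5-O8 share no atom, and neither do C7-C5 and O8-C4. The first pair is the one that breaks, which opens the ring into two separate molecules.

What comes out: `O=[C:5]=[CH2:7]` is the unsubstituted ketene, with C7-C5 as its new double bond, the carbonyl oxygen still on C5 and the two hydrogens still on C7. Then `C(c1ccncc1)=[C:4]=[O:8]` is the pyridine-bearing ketene, with O8-C4 as its new double bond, and C4 now bears O8 and the exocyclic carbon, each through a double bond.

On geometries from B3LYP-D3(BJ)/def2-SVP throughout: electronic energies in the gas phase, with barriers from the reactant at its lowest located minimum. +0.1 kcal/mol: by so much this step's barrier moves from M06-2X/def2-TZVP, 48.2 kcal/mol, to ωB97M-V/def2-TZVP, 48.3 kcal/mol. Eight of ten of the 55 steps of its class computed alike show a move between +0.1 kcal/mol and +1.0 kcal/mol, with a median of +0.5 kcal/mol: this step lies at the lower edge of that span. The class's median move, +0.5 kcal/mol, is small: what counts on a next step of this class computed alike is the allowance: the barrier at M06-2X/def2-TZVP with the median added came within 0.5 kcal/mol of the barrier at ωB97M-V/def2-TZVP in eight of ten or more of these steps. For this step the sum is 48.7 kcal/mol and the barrier at ωB97M-V/def2-TZVP 48.3 kcal/mol: 0.4 kcal/mol apart, within the allowance; with nothing added the two barriers lie 0.1 kcal/mol apart; this step is one of the 55 steps counted.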